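Groups at the reacting atoms, read off the drawing: `Fc1ccccc1/[CH:6]=[CH:9]\[CH2:4][O:1][C:5](C(F)(F)F)=[NH:3]>>Fc1ccccc1[C@@H:6]([NH:3][C:5](C(F)(F)F)=[O:1])[CH:9]=[CH2:4]`. C5 carries a trifluoromethyl group, C6 an ortho-fluorophenyl ring, and C4 starts as a methylene joined to O1. The step drawn here, read from left to right, is a [3,3]-sigmatropic rearrangement of an allylic imidate to an amide (the Overman type).

The reactant is the imidate: N3 is double-bonded to C5 and carries one hydrogen, and C5 also holds O1 by a single bond. From O1 the chain runs to C4, on to C9, and across the double bond to C6. The aryl ring and C4 are drawn cis on that double bond. The product is a trifluoroacetamide: C5 is the carbonyl carbon with O1 as its oxygen, and N3 is the amide nitrogen, bonded to C6. In the product C6 is a stereocentre, drawn as one enantiomer, with a hydrogen, the aryl ring, N3 and C9 around it. C9 and C4 make up the terminal vinyl group.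

Bond by bond: N3-C6 forms and O1-C4 breaks. C5-O1 rises to a double bond and N3-C5 drops to a single bond. C4-C9 rises to a double bond and C9-C6 drops to a single bond. At the saddle point the reacting atoms form a ring of six in the calculation, a chair.

A barrier is counted from the reactant at its lowest located minimum; the level is B3LYP-D3(BJ)/def2-SVP throughout, and the kind of energy is electronic; every structure stays as optimised in the gas phase; a solvent model changes the energy alone. The barrier of this step is 30.9 kcal/mol in the gas phase, 29.4 kcal/mol in a conductor-like polarizable continuum model of toluene: a change of -1.5 kcal/mol. With 395 steps of this class counted, the shift of the barrier has -1.0 kcal/mol as its median and -1.7 kcal/mol to -0.2 kcal/mol as the span of eight in ten; this step, itself counted, lies within that span. Where a further step of this class comes in, the estimate of the barrier in the conductor-like model of toluene is the value in the gas phase less 1.0 kcal/mol, plus or minus 0.8 kcal/mol (so far does the span reach from its median); the margin takes up the spread of the shift: how near a continuum model comes to a real solvent is another matter; the margin of this class is larger than half of its median shift (0.8 kcal/mol against 1.0 kcal/mol): in eight of ten counted steps the barrier shifts the same way, by -1.7 kcal/mol at one end and -0.2 kcal/mol at the other. This step's barrier by the rule is 30.9 kcal/mol less 1.0 kcal/mol, which is 29.9 kcal/mol; the calculation in the conductor-like model of toluene gives 29.4 kcal/mol, so that 0.5 kcal/mol lies between the two, inside the margin; the barrier in the gas phase, left as it is, lies 1.5 kcal/mol from the value computed in the conductor-like model of toluene.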